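The groups at the reacting atoms can be read straight off the drawing: `COc1ccccc1[C:4](=[O:1])[CH2:2][B:5](C)C>>COc1ccccc1[C:4]([O:1][B:5](C)C)=[CH2:2]`. The step drawn here, read from left to right, is a 1,3-shift of boron from carbon to oxygen in an alpha-boryl ketone.

The molecule on the left is a ketone. Its carbonyl carbon, C4, holds O1 by a double bond and has two carbon neighbours: a benzene ring and the methylene carbon C2. The ring carries a methoxy group on the ring carbon next to the one that holds C4. C2 carries two hydrogens and is joined to C4 on one side and to boron, B5, on the other. B5 bears two methyl groups, which gives it three carbon neighbours in all: C2 and the two methyl carbons. O1 has C4 as its one neighbour. The reacting atoms therefore make up a chain, B5, C2, C4, O1, with boron at one end and the carbonyl oxygen at the other. No formal charge is drawn on either side, and one molecule goes to one molecule with no atom added or lost.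

Four bonds change. B5-O1 forms and B5-C2 breaks. C2-C4 rises to a double bond, and C4-O1 drops to a single bond. The two methyl groups stay on boron, and the ring with its methoxy group stays on C4. What is new on the right is a terminal methylene end, C2, double-bonded to C4, and an oxygen, O1, that now links C4 to boron.

Electronic energies in the gas phase, barriers from the reactant at its lowest located minimum; both levels on geometries from B3LYP-D3(BJ)/def2-SVP. -1.0 kcal/mol: by so much this step's barrier moves from B3LYP-D3(BJ)/def2-SVP, 13.0 kcal/mol, to ωB97M-V/def2-TZVP, 12.0 kcal/mol. Over 41 steps of the class, computed alike, that change has a median of -1.8 kcal/mol; its middle eight tenths run from -2.7 kcal/mol to -0.8 kcal/mol: this step lies inside that span. A next step of this class computed alike: its barrier at B3LYP-D3(BJ)/def2-SVP plus the class's median, give or take 1.0 kcal/mol, is what to expect at ωB97M-V/def2-TZVP: it held in eight of ten or more of these steps. For this step too the sum came within the allowance: 11.2 kcal/mol, 0.8 kcal/mol from its barrier at ωB97M-V/def2-TZVP; taken as it is, the barrier at B3LYP-D3(BJ)/def2-SVP misses that at ωB97M-V/def2-TZVP by 1.0 kcal/mol; this step is itself among the 41 steps counted.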